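Start with what the drawings settle: `C1CC1[C:2]([CH:6]=[CH2:5])=[CH2:4].CC(=O)OC[CH:7]=[O:3]>>CC(=O)OC[C@H:7]1[CH2:4][C:2](C2CC2)=[CH:6][CH2:5][O:3]1` carries a cyclopropyl group on C2, and `Br[C:2]([CH:6]=[CH2:5])=[CH2:4].CC(=O)OC[CH:7]=[O:3]>>CC(=O)OC[C@H:7]1[CH2:4][C:2](Br)=[CH:6][CH2:5][O:3]1` carries a bromine atom on C2. In each, a diene meets the aldehyde `CC(=O)OC[CH:7]=[O:3]`, and two bonds form, C4-C7 and C5-O3. The drawings also have C2-C6 rise to a double bond and C2-C4, C5-C6 and C7-O3 drop to single bonds. The product holds a ring of six atoms. C2 forms neither new bond. It is bonded to C4, one end of the diene, and to C6, and C6 is bonded to C5, the other end. So the changed group sits on an atom next to one that gains a bond.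

What should that change do to the barrier? The forecaster reasoned that the cyclopropyl group would act as a donor, raising the diene's filled frontier orbital and concentrating density on C4. It reasoned that bromine would pull more by induction than it would give back through its lone pairs, and that the diene should then be a poorer partner for the carbonyl. The forecaster expected the cyclopropyl member to have the lower barrier. It reasoned that the size of the gap would depend on the group sitting one atom away from the reacting terminus rather than on it.

The level is ωB97M-V/def2-TZVP//B3LYP-D3(BJ)/def2-SVP in the gas phase, the energies are given in electronic energy and a barrier is counted from the separated molecules, unless something else is named. The blind forecast that the cyclopropyl member would have the lower barrier holds: the barrier in electronic energy above the separated molecules at ωB97M-V/def2-TZVP//B3LYP-D3(BJ)/def2-SVP in the gas phase for the cyclopropyl member, 19.7 kcal/mol, is lower than that for the bromo member, 22.9 kcal/mol. As for the size of the gap, the blind forecast of 3.0 kcal/mol for the gap by which the cyclopropyl member would lie below the other, both barriers taken in electronic energy above the separated molecules at ωB97M-V/def2-TZVP//B3LYP-D3(BJ)/def2-SVP in the gas phase, came out 0.2 kcal/mol too small, which counts as a hit. In the calculation, the barrier in electronic energy above the separated molecules at ωB97M-V/def2-TZVP//B3LYP-D3(BJ)/def2-SVP in the gas phase of the cyclopropyl member lies 3.2 kcal/mol below that of the bromo member.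

An energy says nothing yet about how each transition state is built, and that has to be looked at bond by bond. By bond order is meant the Wiberg bond order in the IAO basis, by charge the IAO charge, at B3LYP-D3(BJ)/def2-SVP. The group stands on C2, and C2 is bonded to C4. How long is C4-C7, then? C4-C7 at the transition state of the cyclopropyl member, 1.99 Å, is shorter than that bond at the transition state of the bromo member, 2.04 Å. And what of C5-O3, the other new bond? C5-O3 at the transition state of the bromo member, 2.05 Å, is shorter than that bond at the transition state of the cyclopropyl member, 2.11 Å. Setting one bond against the other, C4-C7 is further along than C5-O3 at the transition state of the cyclopropyl member. What of the position along the path? The transition state is central in both members.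

What charge does O3 carry, the atom that forms C5-O3? The optimised structures have -0.47 e on O3 at the transition state of the cyclopropyl member beside -0.45 e on O3 at the transition state of the bromo member. Three carbons remain to be checked: C4, C5 and C7. The two members are about the same in the charge on C4, the charge on C5 and the charge on C7, all at the transition state.

Where does the step end? The reaction energy in electronic energy between the separate, relaxed molecules of the two sides at ωB97M-V/def2-TZVP//B3LYP-D3(BJ)/def2-SVP in the gas phase for the bromo member, -29.3 kcal/mol, and that for the cyclopropyl member, -29.0 kcal/mol, are about the same. A sceptic will also ask about the method used for the geometries: the barrier in electronic energy above the separated molecules at B3LYP-D3(BJ)/def2-SVP in the gas phase for the bromo member, 17.0 kcal/mol, is higher than that for the cyclopropyl member, 13.8 kcal/mol.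

Does the C5-O3 distance go along with the barrier here?

In this pair the lower barrier in electronic energy above the separated molecules at ωB97M-V/def2-TZVP//B3LYP-D3(BJ)/def2-SVP in the gas phase goes with the longer C5-O3 distance at the transition state.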